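How high is the barrier for this step, `c1([c:5](c(nc(c1C)NC(NCc1ccccc1)=O)C)[O-:7])C.C[CH2:9][Br:1]>>C(c1ccccc1)NC(=O)Nc1c(c(C)[c:5](c(C)n1)[O:7][CH2:9]C)C.[Br-:1]`, and what do the two changing bonds look like at the saddle point?

On seeing these structures the forecaster pictured O7 attacking C9 on the side opposite Br1, with the negative charge passing from oxygen to bromine.

The step is a substitution of halide by an aryloxide.

Let me set out what the drawing itself gives you. In the reactants O7 sits on the ring carbon C5 and bears the formal negative charge, while C9 is bonded to Br1 and to a methyl group. The ring of the substrate has six atoms, one of them nitrogen, and carries three methyl groups and a urea group. In the products O7 is bonded to C9, and bromide stands alone. The bond O7-C9 forms and the bond C9-Br1 breaks.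

Now the forecaster's reasoning on the barrier. The forecaster thought of this oxide as a soft, stabilised nucleophile with its charge spread into the ring. The forecaster assumed that the methyl groups beside O7 would not seriously block attack. The methyl group on C9 should hinder approach from the back and raise the barrier compared with a methyl halide. The forecaster judged that the electronic energy of the saddle point would lie close to that of the separated partners, somewhat above them. The forecaster reasoned that joining two molecules into one would cost translational and rotational entropy, and that this cost would come on top in the free energy.

On the geometry, the forecaster reasoned that exchanging a delocalised oxide for bromide would give a transition state early to central. The forecaster expected C9-Br1 to be stretched from its reactant length, and expected O7-C9 to be long, well beyond its final length.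

Turn now to the calculation. The source of both geometries and energies is a neural network potential, OrbMol v2. For everything below, values are gas-phase free energy (low modes treated after Grimme, 1 atm and 298 K), measured from the isolated molecules, unless noted.

The step comes with a 15.1 kcal/mol barrier. The blind guess of 15.0 kcal/mol for the barrier lies 0.1 kcal/mol under the calculated value. For the overall step the calculation shows a reaction energy of -11.4 kcal/mol, between the separated, relaxed molecules of the two sides. The path started from a single initial conformer.

Next, the bonds. For these, charges and Wiberg bond orders come from GFN2-xTB. The optimised structure has O7-C9 with a bond order of 0.31 at the saddle point and C9-Br1 with a bond order of 0.51, next to C5-O7 with a bond order of 1.28.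

Now the distances. The bromoethane shows C9-Br1 measuring 1.98 Å at the start of the path, and the saddle point shows C9-Br1 of length 2.43 Å at the saddle. The guess of 2.36 Å for C9-Br1 is 0.07 Å shorter than the calculated value. The product has an O7-C9 separation of 1.45 Å in the path's last minimum. The saddle point has an O7-C9 separation of 2.07 Å at the saddle point. The forecast of 2.04 Å for O7-C9 is 0.03 Å shorter than the calculated value. The potential stands in for ωB97M-V in def2-TZVPD.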